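Look at this structure: `c1[c:5]([c:3](-[c:8]2[n:2]c3ccccc3[n:7]2-[c:10]2[cH:6]cc(cc2)Cl)[cH:4]cc1OC)[O:1]C`. Put your finger on the chlorine and walk inward. You cross the chlorophenyl ring to C10, step over to N7 of the benzimidazole, and move along the imidazole ring to C8, leaving the fused benzene ring behind you. The next bond reaches C3 of the ring with its two methoxy groups, and C8-C3 is the bond to watch. What does that bond do? What happens here is a rotation about the bond linking two aromatic rings, through the flat form. What flanks it? Around C8-C3, N7 bears an aryl ring, N2 is bare, C5 bears a methoxy group and C4 bears a hydrogen. A neural network potential named OrbMol v2 produced both energies and geometries.

The forecaster looked only at the drawing and weighed conjugation across the bond, which favoured flatness but only modestly. On the aryl side, H4 was pictured pointing towards C10 and into the face of the upright ring, a tight contact that splayed angles could relieve. On the other side, O1 sat near N2, which was not judged a severe clash with no hydrogen on N2, though the lone pairs of the two atoms were thought to repel each other. The methyl of that methoxy group was taken to stay turned away, towards the ring hydrogen beyond C5. At the start the forecaster pictured the rings turned somewhat short of a right angle, balancing conjugation against these contacts and gaining some face-to-face contact between the electron-rich ring and the chlorophenyl ring. Going flat was judged to win conjugation, lose that stacking and add both contacts. This was the kinder of the two flat arrangements, with the methoxy group away from the chlorophenyl ring, and the forecaster settled on a modest barrier.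

Now turn to the calculation. The potential was trained to match ωB97M-V with def2-TZVPD. Which way does the molecule pass? At the saddle point N7 faces C4 and N2 faces C5. A second flat form, N7 beside C5, was left out. What does that passage cost? The scale is gas-phase electronic energy, from the starting minimum. The path demands a climb of 7.1 kcal/mol to the saddle point. The barrier belongs to a single starting conformer. For the barrier the guess came to 4.5 kcal/mol, 2.6 kcal/mol too low. How do the two ends of the path compare? End minus start comes to 0.1 kcal/mol, and the two count as level.

How far do the rings turn against each other? At the saddle point the angle between the two ring planes comes to 0°; it is about 85° in the form it leaves and about 85° in the form it reaches. The forecast of 48° for the twist at the start was about 37° too narrow. What torsion marks the passage? The torsion N7-C8-C3-C5 is 180° in the transition state. Now inspect each edge in turn. Where N7 passes C4, the nearest approach is C10···H4 at 2.24 Å. And on the other edge? On the edge where N2 faces C5, the closest contact at the saddle point is N2···O1 at 2.62 Å. Does anything else move? A turn about N7-C10 comes with the motion. What happens to the bond at the centre of all this? C8-C3 keeps the value 1.48 Å from start to end. Finally, what about the angle at C3? In the form it leaves the angle C8-C3-C5 is 121°, at the transition state 122°, in the form it reaches 121°.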